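`C/[CH:4]=[CH:6]/[CH2:3][CH2:9]/[CH:5]=[CH:8]/[N+](=O)[O-]`

Two bonds carry this rearrangement. C4-C8 forms and C3-C9 breaks. That much can be read from the drawn structures, and it pays to read them slowly before asking anything of the energies.

The reactant is `C/[CH:4]=[CH:6]/[CH2:3][CH2:9]/[CH:5]=[CH:8]/[N+](=O)[O-]`. It is an open chain with two double bonds, C4-C6 and C5-C8, joined through the two methylene carbons C3 and C9. C4 bears a methyl group and C8 bears the nitro group. The product is `C[C@@H:4]([CH:6]=[CH2:3])[C@@H:8]([N+](=O)[O-])[CH:5]=[CH2:9]`. There C4 and C8 are bonded to each other, each still with its own substituent, and C3 and C9 have become the ends of two vinyl groups.

The remaining changes can be named in the same way. C6-C3 rises to a double bond. C9-C5 rises to a double bond. C4-C6 drops to a single bond. C5-C8 drops to a single bond. The six reacting atoms form a ring of six at the transition state, and the optimised structure has it as a chair.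

What has to be known now? Where do the atoms stand near the start of the stretch in which the bonds change, and what is the energy there? Where on that stretch does the transition state lie? Do the bonds change in one stage or in several? How high is the barrier, and does the figure depend on the method that supplies it?

Two conventions come before any number can be read. On energies, what follows is electronic energy at B3LYP-D3(BJ)/def2-SVP in the gas phase wherever nothing else is named, with each barrier counted from the minimum at the reactant end of the path. On the electronic measures, the charges are IAO charges and the bond orders are of Wiberg's kind, in the IAO basis.

Look at the two carbon atoms that are to be joined, C4 and C8, and at the link between the methylene carbons. 3% into the stretch of the path in which the bonds change, the electronic energy at B3LYP-D3(BJ)/def2-SVP in the gas phase stands at 8.7 kcal/mol above the minimum at the reactant end of the path; C4-C8 is 2.60 Å long (bond order 0.05), C3-C9 is 1.61 Å long (0.92).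

The next thing to settle is the position of the saddle point. In the calculation, the transition state lies at 52% of the stretch of the path in which the bonds change. And what do the bonds themselves say of its position? Judged by how far the bond changes have come, the transition state is central.

Is there a pause anywhere, a plateau with one bond changed and the other waiting? The computed path says that along the path the bonds change in one stage. For each of the two bonds a midpoint can be given. C4-C8 is half changed at 57% of the stretch of the path in which the bonds change. C3-C9 is half changed at 43% of that stretch.

Now to the product side of the saddle point. What to look at there is again the pair of distances, C4 to C8 and C3 to C9, with their bond orders. 76% into the stretch of the path in which the bonds change, the electronic energy at B3LYP-D3(BJ)/def2-SVP in the gas phase stands at 23.5 kcal/mol above the minimum at the reactant end of the path; C4-C8 is 1.88 Å long (bond order 0.72), C3-C9 is 2.48 Å long (0.12).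

The height of the climb remains. The path's own method yields a barrier in electronic energy above the minimum at the reactant end of the path at B3LYP-D3(BJ)/def2-SVP in the gas phase that comes to 30.3 kcal/mol. How firm is such a figure? A second method on the same geometries gives a barrier in electronic energy above the minimum at the reactant end of the path at ωB97M-V/def2-TZVP//B3LYP-D3(BJ)/def2-SVP in the gas phase that comes to 37.3 kcal/mol.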